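I start from the bonds: in `C/[N:7]=[CH:2]/[O:6][c:1]1ccc(-c2ccc(C#N)cc2)cn1>>C[N:7]([CH:2]=[O:6])[c:1]1ccc(-c2ccc(C#N)cc2)cn1`, C1-N7 has to form and C1-O6 has to break. As drawn, from left to right, this step is a Chapman rearrangement. C1 is the ring carbon beside the ring nitrogen. In the reactant it carries O6, and in the product it carries N7. O6, C2 and N7 stay linked as a chain of three atoms, and C1 passes from one end of that chain to the other. O6-C2 rises to a double bond. C2-N7 drops to a single bond. The methyl group stays on N7. The cyano group stands on the other ring, and both rings stay as drawn.

That settles the bonds. Now the open questions. How high is the saddle point of this step? What does each other level give on the very same structures? How far does each of those numbers stand from the number at the level of the optimisation?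

The saddle point and the minima on both sides come from an optimisation at B3LYP-D3(BJ)/def2-SVP. Every other level here is a single point on those structures. Here the level is B3LYP-D3(BJ)/def2-SVP in the gas phase, energies are told in electronic energy and a barrier is measured from the reactant at its lowest located minimum, save where something else is named. I begin with the optimised structures themselves, which carry a 38.7 kcal/mol barrier at B3LYP-D3(BJ)/def2-SVP in the gas phase, in electronic energy, above the reactant at its lowest located minimum. Now I keep the structures and change the level. The first single point gives a 39.5 kcal/mol barrier at B3LYP/6-31G(d)//B3LYP-D3(BJ)/def2-SVP in the gas phase, in electronic energy, above the reactant at its lowest located minimum. Keeping that basis set, I get a 42.2 kcal/mol barrier at M06-2X/6-31G(d)//B3LYP-D3(BJ)/def2-SVP in the gas phase, in electronic energy, above the reactant at its lowest located minimum. One change of basis set on that level yields a 41.3 kcal/mol barrier at M06-2X/def2-TZVP//B3LYP-D3(BJ)/def2-SVP in the gas phase, in electronic energy, above the reactant at its lowest located minimum. Two levels remain. The next comes out as a 39.1 kcal/mol barrier at ωB97X-D/def2-SVP//B3LYP-D3(BJ)/def2-SVP in the gas phase, in electronic energy, above the reactant at its lowest located minimum. The final one yields a 38.4 kcal/mol barrier at ωB97M-V/def2-TZVP//B3LYP-D3(BJ)/def2-SVP in the gas phase, in electronic energy, above the reactant at its lowest located minimum.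

Now the product side. Where does the product lie against the reactant? The optimised minima carry a -23.9 kcal/mol reaction energy at B3LYP-D3(BJ)/def2-SVP in the gas phase, in electronic energy, between the reactant and the product, each at its lowest located minimum. In the same order, I get a -20.5 kcal/mol reaction energy at B3LYP/6-31G(d)//B3LYP-D3(BJ)/def2-SVP in the gas phase, in electronic energy, between the reactant and the product, each at its lowest located minimum. Next stands a -21.3 kcal/mol reaction energy at M06-2X/6-31G(d)//B3LYP-D3(BJ)/def2-SVP in the gas phase, in electronic energy, between the reactant and the product, each at its lowest located minimum. The change of basis set yields a -21.1 kcal/mol reaction energy at M06-2X/def2-TZVP//B3LYP-D3(BJ)/def2-SVP in the gas phase, in electronic energy, between the reactant and the product, each at its lowest located minimum. The calculation then gives a -24.7 kcal/mol reaction energy at ωB97X-D/def2-SVP//B3LYP-D3(BJ)/def2-SVP in the gas phase, in electronic energy, between the reactant and the product, each at its lowest located minimum. The final single point comes out as a -21.6 kcal/mol reaction energy at ωB97M-V/def2-TZVP//B3LYP-D3(BJ)/def2-SVP in the gas phase, in electronic energy, between the reactant and the product, each at its lowest located minimum.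

Back to the saddle point, and to the third question. I take the levels in the order I used for the barriers. To begin, from B3LYP-D3(BJ)/def2-SVP to B3LYP/6-31G(d)//B3LYP-D3(BJ)/def2-SVP the barrier, counted from the reactant at its lowest located minimum, moves by 0.8 kcal/mol: the two values count as about the same; both barriers are in electronic energy in the gas phase. Next, from B3LYP-D3(BJ)/def2-SVP to M06-2X/6-31G(d)//B3LYP-D3(BJ)/def2-SVP the barrier, counted from the reactant at its lowest located minimum, rises by 3.5 kcal/mol; both barriers are in electronic energy in the gas phase. With the change of basis set, from B3LYP-D3(BJ)/def2-SVP to M06-2X/def2-TZVP//B3LYP-D3(BJ)/def2-SVP the barrier, counted from the reactant at its lowest located minimum, rises by 2.6 kcal/mol; both barriers are in electronic energy in the gas phase. Then from B3LYP-D3(BJ)/def2-SVP to ωB97X-D/def2-SVP//B3LYP-D3(BJ)/def2-SVP the barrier, counted from the reactant at its lowest located minimum, moves by 0.4 kcal/mol: the two values count as about the same; both barriers are in electronic energy in the gas phase. And for the final single point, from B3LYP-D3(BJ)/def2-SVP to ωB97M-V/def2-TZVP//B3LYP-D3(BJ)/def2-SVP the barrier, counted from the reactant at its lowest located minimum, moves by 0.3 kcal/mol: the two values count as about the same; both barriers are in electronic energy in the gas phase.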